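For the step `c1([nH:6][c:8](n(CCOc2ccc(cc2Cc2ccccc2)Cl)cc1C)=[O:9])=O.C[OH:1]>>O=c1[n:6][c:8]([OH:9])n(CCOc2c(cc(cc2)Cl)Cc2ccccc2)cc1C.C[OH:1]`, which bonds change, what does the transition state look like, how high is the barrier and where does the step end?

The substrate holds a six-membered ring with two carbonyl groups. N6 carries H6 and stands between C8 and the carbon of the other carbonyl group. C8 carries O9, and its other ring neighbour is the nitrogen that bears the side chain with the ether oxygen. In the methanol, O1 carries H1 and a methyl group. O9-H1 forms and H6-O1 forms, while N6-H6 breaks and H1-O1 breaks. In the product O9 carries the former H1 and O1 carries the former H6; C8-O9 drops to a single bond and C8-N6 rises to a double bond. The step is a proton shift from a nitrogen to the oxygen of the carbonyl group beside it, with methanol carrying the proton.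

What do the two breaking bonds look like on the reactant side? The calculation shows N6-H6 of length 1.02 Å at the path's reactant end and H1-O1 measuring 0.97 Å at the path's start. How long are they at the transition state? The computed structure has N6-H6 measuring 1.36 Å at the saddle point and H1-O1 measuring 1.20 Å in the transition structure. Which of the two forming bonds is the shorter there? In the computed structure, O9-H1 at the saddle, 1.23 Å, is longer than H6-O1, 1.15 Å. On the product side, the two new bonds show O9-H1 at 1.00 Å at the path's product end and H6-O1 measuring 0.98 Å at the path's end.

How do the bond orders describe the transition state? For this question, GFN2-xTB supplied the bond orders, of Wiberg's kind. The two breaking bonds carry an N6-H6 bond order of 0.33 at the saddle point and an H1-O1 bond order of 0.45. The two forming bonds carry an O9-H1 bond order of 0.39 and an H6-O1 bond order of 0.53. The two ring-side bonds at C8 carry a C8-N6 bond order of 1.35 and a C8-O9 bond order of 1.32.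

Now the energies. For these, values are gas-phase free energy (low modes treated after Grimme, 298 K, 1 atm), counted from the complex of the two partners. A neural network potential named OrbMol v2 supplied both energies and geometries. The potential was fitted to ωB97M-V/def2-TZVPD. A small network taught on like steps at the potential's target DFT level adjusted the electronic energies and left the geometries unchanged. How high is the barrier? The computation gives a barrier that comes to 17.5 kcal/mol. Where does the step finish? The computed step comes out with a reaction energy of 14.1 kcal/mol, between the minima at either end, the products lying together as one complex. A single arrangement and conformer of the partners was followed, and a lower one may exist. The correction enters the electronic energy only, and the thermal terms are the potential's own.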